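The forecaster thought first of the shape: an oxygen would have to reach round to a carbon only three atoms away, and a small ring would have to close. I start from the same place. The reactant is `N=[C:4]=[C:5](N)[C:8](O)=[O:3]`. The product is `[H]/N=[C:4]1/[O:3][C:8](O)=[C:5]1N`. I walk through the atoms. O3 is doubly bonded to C8. C8 is joined to C5. C5 is doubly bonded to C4, and C4 carries a second double bond, to nitrogen. So O3, C8, C5 and C4 make a chain of four, and joining its ends gives a ring of four atoms. C4-O3 forms. C5-C4 drops to a single bond. C8-C5 rises to a double bond. C8-O3 drops to a single bond. Nothing breaks outright. I commit to that and move on.

Now the forecast. The forecaster judged the electronic match between O3 and C4 acceptable but not strong. It reasoned that the amino group on C5 should make C4 a poorer target, and that this should add to the barrier. The forecaster reasoned that the main cost would be geometric. It reasoned that the chain through C4 would have to bend sharply, and that the angles at O3 and C8 would be forced away from where they would like to be. The forecaster expected the step to cost energy overall, since a carbonyl double bond would be traded for a ring single bond. From that it inferred that the transition state should look like the product, with the ring largely made and the new bond already fairly short. The bending cost and the unfavourable balance should then stack up in the barrier, the forecaster thought.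

Next, the saddle point itself. Its reacting atoms form the ring of four that I counted. On the course of the closure, the path runs in one stage. The calculation puts C4-O3 at 1.82 Å at the transition state, and the finished ring has C4-O3 at 1.48 Å at the product end of the path.

I want to know how far the bonding has gone. A word on the bookkeeping: the charges are IAO charges and the bond orders are of Wiberg's kind, in the IAO basis, at B3LYP-D3(BJ)/def2-SVP. The calculation gives C4-O3 with a bond order of 0.49 at the transition state, and C4-O3 stands at 58% of its change in bond order. Around the rest of the ring it gives C5-C4 with a bond order of 1.17, C8-C5 with a bond order of 1.29 and C8-O3 with a bond order of 1.27. The charges come next. The calculation gives a charge of 0.27 e on C4 at the reactant end of the path and a charge of -0.48 e on O3. At the saddle point it gives a charge of 0.35 e on C4 at the transition state and a charge of -0.46 e on O3.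

Now I need energies, and a convention for them: what follows is electronic energy at ωB97M-V/def2-TZVP on geometries from B3LYP-D3(BJ)/def2-SVP in the gas phase wherever nothing else is named, with each barrier counted from the minimum at the reactant end of the path. For the climb, the same saddle point gives a barrier in electronic energy above the minimum at the reactant end of the path in the gas phase of 32.6 kcal/mol at B3LYP-D3(BJ)/def2-SVP, 32.7 kcal/mol at M06-2X/def2-TZVP and 31.2 kcal/mol at ωB97M-V/def2-TZVP. Across the whole step the calculation gives a reaction energy of 25.4 kcal/mol in electronic energy between the minima at the two ends of the path at ωB97M-V/def2-TZVP//B3LYP-D3(BJ)/def2-SVP in the gas phase.

Now I go through the guesses, one at a time. On the height of the climb: the blind forecast of 32.0 kcal/mol for the barrier in electronic energy above the minimum at the reactant end of the path at ωB97M-V/def2-TZVP//B3LYP-D3(BJ)/def2-SVP in the gas phase came out 0.8 kcal/mol too high, which counts as a hit. On the new bond: the blind forecast of 1.85 Å for C4-O3 at the transition state came out 0.03 Å too long, which counts as a hit. On where the saddle point lies along the path: the blind forecast that the transition state would be late does not hold: the saddle point is central.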